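The bonds to make and break can be read from `C[C:11]1=[CH:9][CH2:6][C:2](c2ccoc2)=[CH:3][CH2:7]1>>C[c:11]1[cH:9][cH:6][c:2](-c2ccoc2)[cH:3][cH:7]1.[H][H]`: H6-H7 has to form, while H6-C6 and C7-H7 have to break. As drawn, from left to right, this step is a loss of dihydrogen from a cyclohexa-1,4-diene to an arene. The starting material is a six-membered carbon ring with two drawn double bonds, C9-C11 and C3-C2, and two methylene carbons, C6 and C7, that stand opposite each other in the ring. C6 lies between C9 and C2, and C7 lies between C3 and C11. Each methylene carbon carries two hydrogens: H6 on C6 and H7 on C7 are the ones that leave. C11 bears a methyl group, and C2 bears a furan ring, attached through a carbon one atom removed from the furan oxygen. C9 and C3 each carry one hydrogen. The products are dihydrogen, made of H6 and H7, and a new benzene ring with the methyl group and the furan ring para to each other, in which C6 and C7 each bear one hydrogen. Electronic energies in the gas phase, barriers from the reactant at its lowest located minimum; both levels on geometries from B3LYP-D3(BJ)/def2-SVP. Between B3LYP/def2-SVP and B3LYP-D3(BJ)/def2-SVP this step's barrier moves by -2.2 kcal/mol: from 49.6 kcal/mol to 47.4 kcal/mol. Of its class 100 steps are computed alike: for them that move has a median of -2.3 kcal/mol, and eight of ten lie between -2.5 kcal/mol and -1.9 kcal/mol: this step lies inside that span. The barrier at B3LYP-D3(BJ)/def2-SVP of a next step computed alike is estimated by its barrier at B3LYP/def2-SVP with the class's median added, give or take 0.4 kcal/mol: it held in eight of ten or more of these steps. If nothing is added, this step's barrier at B3LYP/def2-SVP is 2.2 kcal/mol off the one at B3LYP-D3(BJ)/def2-SVP; the class's median added gives a sum of 47.3 kcal/mol, 0.1 kcal/mol away: within the allowance. None of the 100 steps counted is this step.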